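Anyone planning to make this ring starts by reading the drawing: `CC/[CH:6]=[N+:1](/C)[CH2-:4].C/[CH:2]=[CH:3]/CC#N>>CC[C@@H:6]1[N:1](C)[CH2:4][C@@H:2](C)[C@@H:3]1CC#N`. On the left, N1 carries a methyl group and formally the positive charge, and it stands between two carbons. C6 bears an ethyl group and one hydrogen, and it is drawn double to N1. C4 is a methylene end with the formal negative charge. In the alkene, C2 carries a methyl group and C3 a methylene with a cyano group on it, and each of these two carbons keeps one hydrogen. The step drawn here, read from left to right, is a 1,3-dipolar cycloaddition of an azomethine ylide to an alkene.

The drawing also tells which bonds are at stake. C6-C3 forms, joining the ethyl-bearing carbon to the carbon with the cyano side chain. C4-C2 forms, joining the methylene end to the carbon with the methyl group. C6-N1 is drawn double on the left and single on the right, and C3-C2 is drawn the same way. The product `CC[C@H]1[C@@H](CC#N)[C@H](C)CN1C` is a five-membered ring with one nitrogen in it, and that nitrogen keeps its methyl group. The ethyl group, the cyano side chain and the ring methyl stand on three neighbouring ring carbons. In the calculation the transition state is endo, and its reacting atoms form a ring of five atoms.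

For all that comes next, energies are given in electronic energy at B3LYP-D3(BJ)/def2-SVP in the gas phase and a barrier is counted from the complex of the two partners, unless something else is named, and the bond orders are of Wiberg's kind, in the IAO basis and the charges are IAO charges. The path runs in one stage.

Where does the transition state lie? 40% of the stretch of the path in which the bonds change lies before the transition state. Taking C6-C3 and C4-C2 as the bonds to read there, at 40% of the stretch of the path in which the bonds change, the electronic energy at B3LYP-D3(BJ)/def2-SVP in the gas phase is 5.4 kcal/mol above the complex of the two partners, with C6-C3 at 2.56 Å (bond order 0.23), C4-C2 at 2.43 Å (0.27).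

How high is that top? The calculation gives a barrier of 5.4 kcal/mol in electronic energy above the complex of the two partners at B3LYP-D3(BJ)/def2-SVP in the gas phase. Beside it stands a barrier of 7.8 kcal/mol in electronic energy above the complex of the two partners at ωB97M-V/def2-TZVP//B3LYP-D3(BJ)/def2-SVP in the gas phase.

How far have the two new bonds come at that top? At the transition state the two forming bonds stand, on average, at 25% of their change in bond order; under 40% counts as early and over 60% as late, so it is early; the per cent of the stretch measures something else, the place on the way.

Then look at C6-C3 and C4-C2 once more: at 96% of the stretch of the path in which the bonds change, the electronic energy at B3LYP-D3(BJ)/def2-SVP in the gas phase is 38.3 kcal/mol below the complex of the two partners, with C6-C3 at 1.84 Å (bond order 0.87), C4-C2 at 1.62 Å (0.94). At 96% of that stretch the path is not yet at its end: the energy there lies 19.6 kcal/mol above the minimum at the product end of the path. The step comes with a -57.9 kcal/mol reaction energy in electronic energy between the minima at the two ends of the path at B3LYP-D3(BJ)/def2-SVP in the gas phase.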